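Student: How do I think through this step from the structures alone: `CC(=O)CC[C:7](C)([CH3:8])[Se@@:3](C)=[O:9]>>CC(=O)CC[C:7](C)=[CH2:8].C[Se:3][OH:9]`?

Tutor: Start with the bonds that change. H8-O9 forms, while H8-C8 and C7-Se3 break, C8-C7 rises to a double bond, and Se3-O9 drops to a single bond. The step drawn here, read from left to right, is a selenoxide syn elimination.

Now look at what sits on the reacting atoms. C7 carries Se3, the methyl carbon C8, a second methyl group and a chain. Two methylene groups separate C7 from the ketone carbonyl at the end of that chain. Se3 carries a methyl group and O9. H8 sits on C8, and it has to reach O9. On the product side, Se3 keeps its methyl group and O9, and O9 now bears the former H8.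

That leaves several open questions. How long are the changing bonds at the transition state? Does H8 leave C8 and arrive at O9 in separate phases? Where between reactant and product does the saddle point lie? How high is the climb?

Take the geometry to begin with. The optimised reactant has an H8-C8 distance of 1.10 Å at the reactant end of the path and a C7-Se3 distance of 2.05 Å. The transition state has lengths of 1.32 Å for H8-O9 and 1.30 Å for H8-C8 and 2.60 Å for C7-Se3 at the transition state.

To see how far each bond has come, we need a measure: by bond order is meant the Wiberg bond order in the IAO basis, by charge the IAO charge, at B3LYP-D3(BJ)/def2-SVP. H8-O9 stands at 45% of its change in bond order at the transition state, and H8-C8 stands at 46% of its change in bond order. At the transition state, H8-C8 and H8-O9 are about equally far along, and along the path H8-C8 and H8-O9 change together. For the third bond, C7-Se3 stands at 52% of its change in bond order at the transition state. The new carbon-carbon double bond appears as a C8-C7 bond order of 1.31.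

What about the charge on the two atoms of the selenium-oxygen unit? Selenium has a charge of 1.06 e on Se3 at the reactant end of the path and a charge of 0.66 e on Se3 at the transition state. Oxygen has a charge of -0.90 e on O9 at the reactant end of the path and a charge of -0.74 e on O9 at the transition state.

Where does all this place the saddle point? In the calculation, the saddle point is central, and the path runs in one stage.

Only now do we turn to energies. Here, unless the sentence names something else, read every energy as electronic energy with zero-point energy at PBE0-D3(BJ)/def2-TZVP on geometries from B3LYP-D3(BJ)/def2-SVP in the gas phase and every barrier as measured from the minimum at the reactant end of the path. The calculation gives a barrier of 20.8 kcal/mol in electronic energy with zero-point energy above the minimum at the reactant end of the path at PBE0-D3(BJ)/def2-TZVP//B3LYP-D3(BJ)/def2-SVP in the gas phase. Where does the step end? It closes with a 0.6 kcal/mol reaction energy in electronic energy with zero-point energy between the minima at the two ends of the path at PBE0-D3(BJ)/def2-TZVP//B3LYP-D3(BJ)/def2-SVP in the gas phase.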